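The cyanomethyl member: `[BH3-:7][NH3+:3].N#CC[N:5]=[CH2:6]>>[BH2:7][NH2:3].N#CC[NH:5][CH3:6]`. The 2-methoxyphenyl member: `[BH3-:7][NH3+:3].COc1ccccc1[N:5]=[CH2:6]>>[BH2:7][NH2:3].COc1ccccc1[NH:5][CH3:6]`. One class holds both reactions shown: taken from left to right as drawn, either one is a transfer of two hydrogens from an amine borane to an imine.

One group is swapped between the two imines, the group on N5: a cyanomethyl group in the cyanomethyl member, a 2-methoxyphenyl group in the 2-methoxyphenyl member. Each left-hand side holds the same amine borane, with three hydrogens on B7 and three on N3, beside the imine, whose C6 is a methylene end double-bonded to N5. Each right-hand side holds a boron-nitrogen compound with two hydrogens on B7 and two on N3, beside an amine in which N5 carries a hydrogen and C6 is a methyl carbon. The right-hand side has two bonds that the left-hand side lacks, H3-N5 and H7-C6. Two are gone, H3-N3 and B7-H7. C6-N5 drops to a single bond. The swapped group sits directly on N5, an atom whose bonds change, on both sides of the arrow. In the cyanomethyl member a methylene carbon joins N5, and the cyano group stands on that carbon, one atom away from N5. In the 2-methoxyphenyl member a ring carbon joins N5, and the methoxy group stands on the neighbouring ring carbon.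

The structures of reactants and products were optimised once, at B3LYP-D3(BJ)/def2-SVP, and both levels use them; which member has the lower, that is the more negative, reaction energy is said only for differences above 1.0 kcal/mol; gas phase and electronic energy are common to the four reaction energies; a reaction energy is, for both members, the difference between the separate, relaxed molecules of the two sides, left-hand side subtracted from right-hand side. Taken at B3LYP/def2-SVP, the reaction energy is -35.0 kcal/mol in the cyanomethyl member's case and -38.2 kcal/mol in the 2-methoxyphenyl member's; the 2-methoxyphenyl member's reaction energy is the lower of the two, by 3.2 kcal/mol. The reaction energies at B3LYP-D3(BJ)/def2-SVP are -35.3 kcal/mol (the cyanomethyl member) and -38.1 kcal/mol (the 2-methoxyphenyl member): a difference of 2.8 kcal/mol, and the 2-methoxyphenyl member lies lower. Run the 2-methoxyphenyl member's reaction forwards and the cyanomethyl member's backwards, on paper: the energy of that exchange is the 2-methoxyphenyl member's reaction energy less the cyanomethyl member's. The shifts from B3LYP/def2-SVP to B3LYP-D3(BJ)/def2-SVP are -0.3 kcal/mol (the cyanomethyl member) and +0.1 kcal/mol (the 2-methoxyphenyl member); the difference was -3.2 kcal/mol and becomes -2.8 kcal/mol: a change of 0.4 kcal/mol. In this class, where 152 pairs of 126 reactions are counted, this change of level shifts a reaction energy by 0.3 kcal/mol and the difference within a pair by 0.2 kcal/mol, median sizes; in eight pairs out of ten the difference changes by at most 0.7 kcal/mol; 98 pairs can be ranked at B3LYP/def2-SVP, and at B3LYP-D3(BJ)/def2-SVP the ranking is unchanged in 90, reversed in none and lost, as too close, in 8; this pair was itself counted for the class. On a further pair from this class, the difference at B3LYP/def2-SVP serves as the estimate at B3LYP-D3(BJ)/def2-SVP, to within 0.7 kcal/mol eight times out of ten; of the 98 ranked pairs the ranking survives in 90; a difference changes by 0.2 kcal/mol in the median, a reaction energy on its own shifts by 0.3 kcal/mol: more, though not twice as much; the accuracy of either level is not what these counts test. For this pair the rule is off by 0.4 kcal/mol, a miss within the 0.7 kcal/mol that covers eight pairs in ten; and the 2-methoxyphenyl member keeps the lower reaction energy from B3LYP/def2-SVP to B3LYP-D3(BJ)/def2-SVP.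

How often such an estimate holds was counted on some computed cases of the class; for further cases it may hold less often.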